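In `[H]/[N:4]=[CH:1]\CC.O=[CH:8][NH2:3]>>CC[CH2:1][NH2:4].O=[C:8]=[NH:3]`, an ethyl group and one hydrogen sit on C1 of the imine, and one hydrogen sits on N4. The methylene end of that ethyl group stands next to C1. In formamide, the other molecule, C8 bears the oxygen, H8 and N3, and N3 bears H3 and a second hydrogen. Both molecules are neutral and neither holds a ring. A carbon-hydrogen bond forms, a hydrogen-nitrogen bond forms, a carbon-hydrogen bond breaks, a hydrogen-nitrogen bond breaks, a carbon-nitrogen single bond becomes a double bond and a carbon-nitrogen double bond becomes a single bond: this step and the other members of its class, steps that start from two molecules, taken from a public data set and computed anew, share this pattern of bonds. In the steps of one class the same bonds change and the same ones share an atom; the members have at most 9 non-hydrogen atoms. Formamide gives up two hydrogens from neighbouring atoms, and they arrive on neighbouring atoms of the imine. H8 leaves C8 for C1: C8-H8 breaks and C1-H8 forms. H3 leaves N3 for N4: N3-H3 breaks and N4-H3 forms. In the same step C1-N4 drops to a single bond and N3-C8 rises to a double bond. At the saddle point the reacting atoms form a ring of six atoms. The new amine is propylamine, with two hydrogens and the ethyl group on C1 and two hydrogens on N4. The other product is isocyanic acid, where C8 bears no hydrogen and has double bonds to oxygen and to N3, and N3 bears one hydrogen. Counted from the separated molecules: electronic energies, gas phase, geometries from B3LYP-D3(BJ)/def2-SVP throughout. 37.5 kcal/mol at M06-2X/def2-TZVP, 38.7 kcal/mol at ωB97M-V/def2-TZVP: this step's barrier moves by +1.2 kcal/mol between the two. Of its class 33 steps are computed alike: for them that move has a median of +0.9 kcal/mol, and eight of ten lie between -0.1 kcal/mol and +1.4 kcal/mol: this step lies inside that span. The class's median move, +0.9 kcal/mol, is smaller than the allowance, so it is the allowance that counts; for a next step computed alike expect the barrier at ωB97M-V/def2-TZVP within 1.0 kcal/mol of its barrier at M06-2X/def2-TZVP plus the class's median: of the steps counted, eight of ten or more bear that out. Left as it stands, this step's 37.5 kcal/mol at M06-2X/def2-TZVP lies 1.2 kcal/mol from its barrier at ωB97M-V/def2-TZVP; once the median is added the distance is 0.3 kcal/mol (the sum: 38.4 kcal/mol): within the allowance. The 33 steps counted include this step.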